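Let me read the drawing. One partner is `CC/[CH:8]=[N+:3](/C)[O-:9]`. C8 carries an ethyl group and one hydrogen. N3 carries a methyl group. O9 carries the formal negative charge. The other partner is `C[C:6]#[C:7]C(F)(F)F`. C6 carries a methyl group, and C7 carries the trifluoromethyl group. In the second member the partner is `CS[C:7]#[C:6]C`. There C6 still carries its methyl group, and C7 carries a methylthio group. That is the one change. It sits directly on C7, an atom that gains a bond.

I write the reaction down: `CC/[CH:8]=[N+:3](/C)[O-:9].C[C:6]#[C:7]C(F)(F)F>>CC[C@@H:8]1[N:3](C)[O:9][C:7](C(F)(F)F)=[C:6]1C`. C8-C6 forms and O9-C7 forms. The product holds a five-membered ring. The methylthio member closes the same ring.

Now the expectation from the structures alone. The forecaster reasoned that the main interaction would run from the filled orbital of the dipole into the empty orbital of the alkyne. The forecaster expected the trifluoromethyl group to pull that empty orbital down and tighten the interaction. The forecaster reasoned that the methylthio group would raise that orbital through its lone pair and weaken the interaction. The forecaster concluded that the trifluoromethyl member should have the lower barrier. The forecaster judged that the gap should stay short of a large one, since the dipole would be only moderately nucleophilic.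

The level is ωB97M-V/def2-TZVP//B3LYP-D3(BJ)/def2-SVP in the gas phase, the energies are given in electronic energy and a barrier is counted from the separated molecules, unless something else is named. On the direction, the blind forecast that the trifluoromethyl member would have the lower barrier holds: the barrier in electronic energy above the separated molecules at ωB97M-V/def2-TZVP//B3LYP-D3(BJ)/def2-SVP in the gas phase for the trifluoromethyl member, 12.8 kcal/mol, is lower than that for the methylthio member, 15.1 kcal/mol. As for the size of the gap, the blind forecast of 3.0 kcal/mol for the gap by which the trifluoromethyl member would lie below the other, both barriers taken in electronic energy above the separated molecules at ωB97M-V/def2-TZVP//B3LYP-D3(BJ)/def2-SVP in the gas phase, came out 0.7 kcal/mol too large, which counts as a hit. The calculation states the difference directly: the barrier in electronic energy above the separated molecules at ωB97M-V/def2-TZVP//B3LYP-D3(BJ)/def2-SVP in the gas phase of the methylthio member lies 2.3 kcal/mol above that of the trifluoromethyl member.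

I turn to the transition states. The charges are IAO charges and the bond orders are of Wiberg's kind, in the IAO basis, at B3LYP-D3(BJ)/def2-SVP. The transition state is early in both members. The change sits on C7. I take O9-C7 now. O9-C7 at the transition state of the trifluoromethyl member, 2.09 Å, is shorter than that bond at the transition state of the methylthio member, 2.37 Å. Then comes the bond at the methyl-bearing carbon. C8-C6 at the transition state of the trifluoromethyl member, 2.23 Å, is longer than that bond at the transition state of the methylthio member, 2.11 Å. I note both lengths and move on.

Where does the step end? The reaction energy in electronic energy between the separate, relaxed molecules of the two sides at ωB97M-V/def2-TZVP//B3LYP-D3(BJ)/def2-SVP in the gas phase for the trifluoromethyl member, -49.3 kcal/mol, and that for the methylthio member, -48.9 kcal/mol, are about the same. I look at the barriers once more, with the method behind the geometries. The barrier in electronic energy above the separated molecules at B3LYP-D3(BJ)/def2-SVP in the gas phase for the trifluoromethyl member, 8.3 kcal/mol, and that for the methylthio member, 8.8 kcal/mol, are about the same.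

Now the charges, atom by atom. I begin at the carbon with the changed group. The charge on C7 at the transition state of the trifluoromethyl member, -0.08 e, is more positive than that at the transition state of the methylthio member, -0.21 e. Its neighbour in the triple bond comes next. The charge on C6 at the transition state of the methylthio member, -0.09 e, is more negative than that at the transition state of the trifluoromethyl member, -0.05 e. On the dipole side I check the carbon end. The charge on C8 at the transition state of the trifluoromethyl member, -0.03 e, and that at the transition state of the methylthio member, -0.02 e, are about the same. Then I check the oxygen end. The charge on O9 at the transition state of the methylthio member, -0.48 e, is more negative than that at the transition state of the trifluoromethyl member, -0.42 e.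

Does the charge on O9 at the transition state go along with the barrier here?

In this pair the lower barrier in electronic energy above the separated molecules at ωB97M-V/def2-TZVP//B3LYP-D3(BJ)/def2-SVP in the gas phase goes with the less negative charge on O9 at the transition state.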